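Two bonds have to break in `COC(=O)[C@H:8]1[CH2:7][C:4](=O)[O:5]1>>COC(=O)[CH:8]=[O:5].O=[C:4]=[CH2:7]`, C7-C8 and O5-C4, and two others, C7-C4 and C8-O5, have to become double bonds. The step drawn here, read from left to right, is a [2+2] cycloreversion of a beta-lactone to a ketene and a carbonyl compound.

Let us read the reactant, `COC(=O)[C@H:8]1[CH2:7][C:4](=O)[O:5]1`, atom by atom. What is the ring? It is a four-membered ring of three carbons and one oxygen. Read round it with me: C8 is bonded to C7, C7 to C4, C4 to O5, and O5 back to C8. What does each of these atoms carry? C4 is the carbonyl carbon of the lactone, and its exocyclic oxygen stands on it by a double bond. O5 is the ring oxygen, and it bears nothing beyond C4 and C8. C7 is a methylene carbon with its two hydrogens. C8 bears one hydrogen and the methyl ester group, and it is the one stereocentre of the molecule.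

Where does the ring come apart? The bonds C7-C8 and O5-C4 share no atom, and they stand on opposite edges of the ring. Both break, and one molecule becomes two.

What is new in the two products? C7-C4 rises to a double bond. With its exocyclic oxygen still in place, C4 is now the central carbon of the ketene `[CH2:7]=[C:4]=O`, and C7 is its methylene end. C8-O5 rises to a double bond as well, which gives `COC(=O)[CH:8]=[O:5]`. O5 is now a carbonyl oxygen, and C8 is an aldehyde carbon that bears its hydrogen and the methyl ester group and is no longer a stereocentre.

Counted from the reactant at its lowest located minimum; in this class one molecule passes through the saddle point; all at B3LYP-D3(BJ)/def2-SVP in the gas phase, the geometries and harmonic frequencies too. Zero-point energy is what a molecule's vibrations keep at absolute zero; a barrier takes in its change from starting point to saddle point. 54.5 kcal/mol in electronic energy, 51.2 kcal/mol with zero-point energy: a correction of -3.3 kcal/mol. Four in five of 166 counted reactions of the class show a correction from -3.5 kcal/mol to -2.6 kcal/mol, median -3.0 kcal/mol. Among these reactions a correction of -3.0 kcal/mol brought the electronic barrier to the one with zero-point energy, within a margin of 0.5 kcal/mol, in at least four cases in five. Here: 51.5 kcal/mol with the median correction, 51.2 kcal/mol by the calculation: 0.3 kcal/mol apart, inside the margin.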